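`[N-:2]=[N+:7]=[O:3].C[C:1](C1CCCC1)=[CH2:5]`

The question is what happens to the barrier and the transition state of a cycloaddition when the group on C1 of the alkene is a cyanomethyl group in place of a cyclopentyl group.

The drawn structures locate the change. The cyclopentyl member is `[N-:2]=[N+:7]=[O:3].C[C:1](C1CCCC1)=[CH2:5]>>C[C@:1]1(C2CCCC2)[N:2]=[N:7][O:3][CH2:5]1` and the cyanomethyl member is `[N-:2]=[N+:7]=[O:3].C[C:1](CC#N)=[CH2:5]>>C[C@:1]1(CC#N)[N:2]=[N:7][O:3][CH2:5]1`. In both alkenes C1 bears a methyl group and the group that varies, while C5 is a bare methylene end. The other molecule, `[N-:2]=[N+:7]=[O:3]`, has the terminal nitrogen N2, the central nitrogen N7 and the oxygen O3. O3-C5 and N2-C1 form, C5-C1 and N7-O3 each drop to a single bond, and C1, N2, N7, O3 and C5 end up in a five-membered ring. The varied group sits on C1, an atom that gains a bond. In the cyclopentyl member a ring carbon is attached to C1. In the cyanomethyl member a methylene carbon is attached to C1, and the cyano group stands on that carbon.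

The forecaster reasoned that the alkene would donate its pi electrons into the empty orbital of the three-atom molecule. The forecaster reasoned that a cyclopentyl group would enrich the double bond by weak donation. The forecaster expected the cyano group to pull density out of the double bond through the one carbon that separates it from C1, and it thought this would make the alkene a poorer donor. The forecaster reasoned that the branching of the cyclopentyl group would work mildly the other way, and it judged that the small nitrogen end would feel little of it. The forecaster concluded that the cyclopentyl member would have the lower barrier, and it guessed a size for the gap between the two.

What follows is electronic energy at ωB97M-V/def2-TZVP on geometries from B3LYP-D3(BJ)/def2-SVP in the gas phase, with each barrier counted from the separated molecules, wherever nothing else is named. The order of the two barriers comes next: the blind forecast that the cyclopentyl member would have the lower barrier holds: the barrier in electronic energy above the separated molecules at ωB97M-V/def2-TZVP//B3LYP-D3(BJ)/def2-SVP in the gas phase for the cyanomethyl member, 30.5 kcal/mol, is higher than that for the cyclopentyl member, 29.2 kcal/mol. The blind forecast of 1.5 kcal/mol for the gap by which the cyclopentyl member would lie below the other, both barriers taken in electronic energy above the separated molecules at ωB97M-V/def2-TZVP//B3LYP-D3(BJ)/def2-SVP in the gas phase, came out 0.2 kcal/mol too large, which counts as a hit. From one member to the other, the barrier in electronic energy above the separated molecules at ωB97M-V/def2-TZVP//B3LYP-D3(BJ)/def2-SVP in the gas phase of the cyclopentyl member lies 1.3 kcal/mol below that of the cyanomethyl member.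

Now the two transition states. By bond order is meant the Wiberg bond order in the IAO basis, by charge the IAO charge, at B3LYP-D3(BJ)/def2-SVP. The change was made on C1. The bond to ask about is N2-C1, then O3-C5 at the methylene end, then the charges on the four atoms that gain a bond. On these points, the two members are about the same in the share of its change in bond order that O3-C5 has made, the share of its change in bond order that N2-C1 has made, the charge on O3, the charge on N2, the charge on C5 and the charge on C1, all at the transition state. Along the path, the transition state is central in both members.

The product keeps the varied group on C1, now bonded to N2 and C5 as well as to the methyl group. For the end of the step, the reaction energy in electronic energy between the separate, relaxed molecules of the two sides at ωB97M-V/def2-TZVP//B3LYP-D3(BJ)/def2-SVP in the gas phase for the cyclopentyl member, -13.9 kcal/mol, is lower than that for the cyanomethyl member, -11.4 kcal/mol. Finally, the barrier in electronic energy above the separated molecules at B3LYP-D3(BJ)/def2-SVP in the gas phase for the cyclopentyl member, 23.8 kcal/mol, is lower than that for the cyanomethyl member, 25.1 kcal/mol.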